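The ring of atoms in which the bonds change is what I look for in `CNC(=O)[C:6]([CH2:2][O:7][CH:9]=[CH2:8])=[CH2:3]>>CNC(=O)[C:6](=[CH2:2])[CH2:3][CH2:8][CH:9]=[O:7]`. Start at the terminal methylene C3 and walk along the chain: C3 is double-bonded to C6, C6 is joined to the methylene C2, C2 to the ether oxygen O7, O7 to the vinyl carbon C9, and C9 is double-bonded to the terminal methylene C8. That makes the starting material an allyl vinyl ether with an amide group on C6, and anyone who makes such compounds reads it as a Claisen rearrangement. The two ends of the chain, C3 and C8, are both bare methylene carbons, and they are the atoms that meet.

Now the bookkeeping. C8-C3 forms, and that is the new carbon-carbon bond. O7-C2 breaks, so the ether link is lost. C6-C3 drops to a single bond and C2-C6 rises to a double bond, which puts the alkene of the product on C2 and C6, next to the amide group. C8-C9 drops to a single bond and C9-O7 rises to a double bond, so C9 becomes an aldehyde carbon. The product is `[CH2:2]=[C:6]([CH2:3][CH2:8][CH:9]=[O:7])C(=O)NC`: C6 now carries a chain of C3, C8 and C9 that ends in the aldehyde. The amide group is untouched as drawn, and no atom is gained or lost. For someone planning a synthesis, this trades an ether for an aldehyde and a new carbon-carbon bond.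

Neither end of the reaction holds a ring as drawn. The reacting atoms form a ring of six atoms at the saddle point, and the calculation finds that ring in a boat shape. How high is that pass?

Energies are electronic, at B3LYP-D3(BJ)/def2-SVP; the barrier is counted from the minimum at the reactant end of the path; each number in a solvent rests on single points at the gas-phase geometries and is set against the gas phase; 0.5 kcal/mol or less counts as about the same. The calculation gives this rearrangement a barrier of 30.6 kcal/mol in the gas phase. In the conductor-like model acetonitrile lowers the barrier by 1.0 kcal/mol and toluene lowers it by 0.6 kcal/mol. In SMD acetonitrile lowers the barrier by 1.4 kcal/mol and toluene lowers it by 1.1 kcal/mol. The conductor-like model and SMD lie within 0.5 kcal/mol of each other in the barrier, for each solvent. Charges are IAO charges. The labelled atoms are C2, C3, C6, C8, C9 and O7 as drawn, and at them C8-C3 forms, O7-C2 breaks, C9-O7 and C2-C6 rise to double bonds, and C8-C9 and C6-C3 drop to single bonds. The labelled atoms bear 0.16 e more charge, whatever its sign, at the transition state than at the reactant end of the path. Of every 100 steps computed alike whose labelled atoms bear over 0.10 e more charge, signs aside, at the transition state, acetonitrile in the conductor-like model lowers the barrier in 64, leaves it about the same in 20 and raises it in 16: this step is one of the 64 with the lower barrier; in SMD acetonitrile lowers this step's barrier.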